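Look at the ring with me before anything else. The reactant `C[C@H:3]1[CH:1]=[CH:2][CH2:5][N:9]=[N:7]1` is a six-membered ring. C3 carries a methyl group and one hydrogen, and it is bonded to N7 on one side and to C1 on the other. C5 is a plain methylene, bonded to N9 and to C2. Between them you find the double bond of the carbon part and, opposite, the double bond joining the two nitrogens.

What has to happen to reach `[CH2:5]=[CH:2]/[CH:1]=[CH:3]\C` and `[N:9]#[N:7]`? C3-N7 breaks and C5-N9 breaks. C3-C1 rises to a double bond, and so does C2-C5. C1-C2 drops to a single bond, and N7-N9 rises to a triple bond. The two nitrogen atoms leave as one small molecule, and the methyl group stays on C3.

How high is the saddle point, and does the answer depend on the kind of energy you quote? You need a convention to begin with: the level is ωB97M-V/def2-TZVP//B3LYP-D3(BJ)/def2-SVP in the gas phase and the energies are given in electronic energy, unless something else is named; a barrier is counted from the reactant at its lowest located minimum. For this ring opening the calculation finds a barrier in electronic energy above the reactant at its lowest located minimum at ωB97M-V/def2-TZVP//B3LYP-D3(BJ)/def2-SVP in the gas phase that comes to 15.7 kcal/mol.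

Now walk along the ladder of corrections. What does the zero-point energy do? The vibrational analysis says that going from electronic energy to electronic energy with zero-point energy at B3LYP-D3(BJ)/def2-SVP in the gas phase lowers the barrier, counted from the reactant at its lowest located minimum, by 1.9 kcal/mol. Next comes the thermal part, where going from electronic energy to enthalpy at B3LYP-D3(BJ)/def2-SVP in the gas phase lowers the barrier, counted from the reactant at its lowest located minimum, by 1.7 kcal/mol. With the correction in place you have a barrier in enthalpy above the reactant at its lowest located minimum at ωB97M-V/def2-TZVP//B3LYP-D3(BJ)/def2-SVP in the gas phase that comes to 14.0 kcal/mol.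

And the free energy? The harmonic treatment yields a barrier in free energy (harmonic, 1 atm) above the reactant at its lowest located minimum at ωB97M-V/def2-TZVP//B3LYP-D3(BJ)/def2-SVP in the gas phase that comes to 13.7 kcal/mol. Does the standard state matter here? Quoted the other way, the same saddle point shows a barrier in free energy (harmonic, 1 M) above the reactant at its lowest located minimum at ωB97M-V/def2-TZVP//B3LYP-D3(BJ)/def2-SVP in the gas phase that comes to 13.7 kcal/mol.

One refinement remains. In the treatment of low modes after Grimme, the entropy of every vibration is placed between that of a harmonic oscillator and that of a free rotor, moving toward the rotor as the vibration gets softer, while zero-point energy and enthalpy are kept harmonic. Treated in this way, the step has a barrier in free energy (low modes after Grimme, 1 atm) above the reactant at its lowest located minimum at ωB97M-V/def2-TZVP//B3LYP-D3(BJ)/def2-SVP in the gas phase that comes to 13.6 kcal/mol.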